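`[CH2:7]=[N+:5]=[N-:9].C[C:3]([N+](=O)[O-])=[CH2:4]>>C[C:3]1([N+](=O)[O-])[CH2:7][N:5]=[N:9][CH2:4]1`

`[CH2:7]=[N+:5]=[N-:9].CC(C)[C:3](C)=[CH2:4]>>CC(C)[C:3]1(C)[CH2:7][N:5]=[N:9][CH2:4]1`

The pair shown is made of two reactions of a single class: from left to right as drawn, a 1,3-dipolar cycloaddition of a diazo compound to an alkene each time.

One group separates the two reactions: the nitro member has a nitro group on C3 of the alkene, where the isopropyl member has an isopropyl group. The left-hand side of each reaction holds two molecules, diazomethane and that alkene, whose methylene end is C4. The right-hand side holds one molecule with a ring of five atoms: C3, C7, N5, N9 and C4. In both members, two bonds form that the left-hand side lacks: C7-C3 and N9-C4. C3-C4 drops to a single bond, and C7-N5 drops to a single bond. The formal charges on N5 and N9 are gone. The changed group is bonded directly to C3 on each side, so it sits on an atom whose bonds change: on the left, a carbon of the double bond; on the right, a ring carbon that carries the new C7-C3 bond.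

Either member's reaction energy is a difference between the separate, relaxed molecules of the two sides: right-hand side less left-hand side; structures are not part of the comparison: reactants and products are those optimised at B3LYP-D3(BJ)/def2-SVP for both levels; which member has the lower, that is the more negative, reaction energy is said only for differences above 1.0 kcal/mol; the reaction energies compared are electronic ones, for the gas phase. At B3LYP-D3(BJ)/def2-SVP the reaction energy of the nitro member is -33.1 kcal/mol and that of the isopropyl member -31.4 kcal/mol: a difference of 1.7 kcal/mol, and the nitro member lies lower. For the reaction energy at B3LYP-D3(BJ)/def2-TZVP the calculation returns -28.7 kcal/mol for the nitro member and -27.1 kcal/mol for the isopropyl member: the nitro member is lower in reaction energy by 1.6 kcal/mol. The difference, the isopropyl member's reaction energy less the nitro member's, is what a formal exchange would cost or give: the isopropyl member's reaction forwards together with the nitro member's backwards. On going from B3LYP-D3(BJ)/def2-SVP to B3LYP-D3(BJ)/def2-TZVP the reaction energy of the nitro member shifts by +4.4 kcal/mol, the one of the isopropyl member by +4.3 kcal/mol; the difference reads +1.7 kcal/mol at B3LYP-D3(BJ)/def2-SVP and +1.6 kcal/mol at B3LYP-D3(BJ)/def2-TZVP and so changes by 0.1 kcal/mol. For this class the count runs over 132 pairs, which draw on 150 reactions: the median sizes are 4.3 kcal/mol for the shift of a reaction energy and 0.6 kcal/mol for the change of a difference; in eight pairs out of ten the change stays at 1.1 kcal/mol or less; of 92 pairs with a lower member at B3LYP-D3(BJ)/def2-SVP, that member is still the lower at B3LYP-D3(BJ)/def2-TZVP in 80, the other one in none, and the call is too close in 12; this pair is part of that count. Given a further pair from this class, take the difference as it stands at B3LYP-D3(BJ)/def2-SVP and use that value at B3LYP-D3(BJ)/def2-TZVP: eight pairs out of ten stay within 1.1 kcal/mol; the lower member stays the lower in 80 of 92 pairs that can be ranked; one reaction energy alone shifts by 4.3 kcal/mol in the median, at least double the 0.6 kcal/mol of a difference; agreement between the two settings is counted; the accuracy of either level is a separate matter. For this pair the rule is off by 0.1 kcal/mol, a miss within the 1.1 kcal/mol that covers eight pairs in ten; and the nitro member keeps the lower reaction energy from B3LYP-D3(BJ)/def2-SVP to B3LYP-D3(BJ)/def2-TZVP.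

How often such an estimate holds was counted on some computed cases of the class; for further cases it may hold less often.

With the geometries unchanged, a better level, ωB97M-V/def2-TZVP, gives reaction energies of -38.3 kcal/mol for the nitro member and -37.2 kcal/mol for the isopropyl member.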